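As drawn, `C[N-:5][N+:8]#[C:6]c1ccc(F)cc1` carries a methyl group on N5, which bears the formal negative charge, and a para-fluorophenyl ring on C6; N8, formally positive, lies between the two. The second reactant, `C=[C:7]=[CH2:9]`, has cumulated double bonds: C7 is its central carbon, C9 one of its methylene ends, and the other methylene end takes no part. In the product `C=[C:7]1[C:6](c2ccc(F)cc2)=[N:8][N:5](C)[CH2:9]1` the bonds C6-C7 and N5-C9 are new bonds, the triple bond C6-N8 drops to a double bond, and C7-C9 drops to a single bond. The untouched methylene group remains as a double bond outside the ring, on C7, next to the carbon that holds the aryl group. At the saddle point the reacting atoms form a ring of five atoms.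

How high is the barrier of this ring closure, and from which starting point is it counted? How does the value depend on the level at which the same geometries are evaluated? A convention comes before any value: energies are given in electronic energy at ωB97M-V/def2-TZVP//B3LYP-D3(BJ)/def2-SVP in the gas phase, unless something else is named, and a barrier is counted from the separated molecules. Under that convention the cycloaddition has a 9.4 kcal/mol barrier in electronic energy above the separated molecules at ωB97M-V/def2-TZVP//B3LYP-D3(BJ)/def2-SVP in the gas phase.

Which other starting point do two reactants offer for the same climb? For this cycloaddition the calculation finds a 13.2 kcal/mol barrier in electronic energy above the complex of the two partners at ωB97M-V/def2-TZVP//B3LYP-D3(BJ)/def2-SVP in the gas phase. As to the distance between the two starting points, counted from the complex of the two partners the barrier in electronic energy at B3LYP-D3(BJ)/def2-SVP in the gas phase is 5.7 kcal/mol higher than counted from the separated molecules. The depth of the complex is no sharp number here: in a double-zeta basis close partners borrow each other's basis functions, and that lowers both the complex and the transition state by a few kcal/mol against the separated molecules.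

The remaining question concerns the level of theory. Here, with the saddle point and the minima on both sides kept as optimised at B3LYP-D3(BJ)/def2-SVP, the barrier in electronic energy above the separated molecules in the gas phase comes to 5.5 kcal/mol at B3LYP-D3(BJ)/def2-SVP, 11.6 kcal/mol at B3LYP/6-31G(d), 8.1 kcal/mol at B3LYP-D3(BJ)/def2-TZVP, 10.2 kcal/mol at M06-2X/def2-TZVP and 9.4 kcal/mol at ωB97M-V/def2-TZVP. How does each of these values stand as a shift? To begin, going from B3LYP-D3(BJ)/def2-SVP to B3LYP-D3(BJ)/def2-TZVP//B3LYP-D3(BJ)/def2-SVP, in electronic energy in the gas phase, raises the barrier, counted from the separated molecules, by 2.6 kcal/mol. Next, going from B3LYP-D3(BJ)/def2-SVP to M06-2X/def2-TZVP//B3LYP-D3(BJ)/def2-SVP, in electronic energy in the gas phase, raises the barrier, counted from the separated molecules, by 4.8 kcal/mol. Finally, going from B3LYP-D3(BJ)/def2-SVP to B3LYP/6-31G(d)//B3LYP-D3(BJ)/def2-SVP, in electronic energy in the gas phase, raises the barrier, counted from the separated molecules, by 6.1 kcal/mol.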